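I start with what the forecaster could see: the structures, the bonds that change, the level and the medium. It could see no number of the calculation. I take the same seat and begin with the drawing. The step as drawn is `C[C:10](=[O:8])[CH:6]=[C:9]=[O:3].C1CC1[C:7]#[CH:1]>>C[c:10]1[o:8][c:7](C2CC2)[cH:1][c:9](=[O:3])[cH:6]1`. As drawn, from left to right, this step is a [4+2] cycloaddition of an alpha-oxoketene with an alkyne to a 4H-pyran-4-one. Partner A is `C[C:10](=[O:8])[CH:6]=[C:9]=[O:3]`, which bears O3, C6, O8, C9 and C10, and partner B is `[CH:1]#[C:7]C1CC1`, which bears C1 and C7.

I read the drawing now. Two bonds form: O8-C7 and C9-C1. The ring of the product holds six atoms: O8, C10, C6, C9, C1 and C7. C9 carries O3 as the ring carbonyl. C7 carries the cyclopropyl group. C10 carries the methyl group. C1 carries a hydrogen. That is all the drawing gives me, and I stop there.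

Next comes the forecaster's reasoning, and I retell it briefly. The forecaster reasoned that C9 would be strongly electrophilic between its two cumulated double bonds. It expected C1 to be the nucleophilic end of the alkyne. It reasoned that the cyclopropyl group would polarise the alkyne that way. The first contact should then be C1 reaching for C9. The forecaster judged that O8 would be a weak nucleophile. It expected C7 to be shielded and less electrophilic under its donor. So the forecaster expected C9-C1 to stand close at the saddle point and O8-C7 to stay open.

The height came next. The forecaster reasoned that partner A would be a reactive four-atom unit. It thought the cyclopropyl group would activate the alkyne. It also thought that alkynes would be sluggish partners. An entropic cost on top of the enthalpic one should push the free-energy barrier up. The forecaster concluded that the transition state would be central in character.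

I leave the reasoning there and go to the computed saddle point. My first question is the distances. The optimised structure has C9-C1 at 1.91 Å at the transition state. The forecast of 2.08 Å for C9-C1 was 0.17 Å too long. I go on to the other new bond. Here I find O8-C7 at 2.52 Å. The forecast of 2.75 Å for O8-C7 was 0.23 Å too long. For scale, the finished ring has C9-C1 at 1.47 Å at the product end of the path and O8-C7 at 1.36 Å.

Distances are one thing. I want the bonding too. Bond orders are Wiberg bond orders in the IAO basis and charges are IAO charges, at B3LYP-D3(BJ)/def2-SVP. The two new contacts show a C9-C1 bond order of 0.44 at the transition state and an O8-C7 bond order of 0.06. The ring bonds of partner A show a C10-C6 bond order of 1.18, an O8-C10 bond order of 1.68 and a C6-C9 bond order of 1.45. Partner B's triple bond shows a C7-C1 bond order of 2.39, and the bond to O3 shows a C9-O3 bond order of 1.84. How far has each new bond come? C9-C1 has made 41% of its change in bond order, and O8-C7 has made 5% of its change in bond order. On average the two forming bonds stand at 23% of their change in bond order. The blind forecast that the transition state would be central does not hold: this is an early transition state.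

Now the charge between the partners. Partner B has given up 0.30 e of charge at the transition state, and partner A has taken up 0.30 e of charge at the transition state. At the ketene carbon the calculation has C9 with a charge of 0.50 e at the reactant end of the path and then C9 with a charge of 0.40 e at the transition state. At the alkyne carbon with the ring on it the pair is C7 with a charge of -0.01 e at the reactant end of the path and C7 with a charge of 0.14 e at the transition state.

I need energies now. Energies are given in free energy (low modes after Grimme, 1 atm) at ωB97M-V/def2-TZVP//B3LYP-D3(BJ)/def2-SVP in the gas phase, unless something else is named, and a barrier is counted from the complex of the two partners. What does it cost to bring the partners into shape? The electronic distortion energy of partner B at B3LYP-D3(BJ)/def2-SVP in the gas phase, 7.0 kcal/mol, is smaller than that of partner A, 22.1 kcal/mol. The 22.1 kcal/mol of electronic energy to distort partner A, the 7.0 kcal/mol of electronic energy to distort partner B and the electronic interaction energy of -18.9 kcal/mol between them add up to the barrier of 10.2 kcal/mol in electronic energy above the separated molecules at B3LYP-D3(BJ)/def2-SVP in the gas phase.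

I look at the two ends of the path next. Between them lies a reaction energy in free energy (low modes after Grimme, 1 atm) between the minima at the two ends of the path at ωB97M-V/def2-TZVP//B3LYP-D3(BJ)/def2-SVP in the gas phase that comes to -46.4 kcal/mol.

One question remains: how high is the climb from the complex? The computed step has a barrier of 23.9 kcal/mol in free energy (low modes after Grimme, 1 atm) above the complex of the two partners at ωB97M-V/def2-TZVP//B3LYP-D3(BJ)/def2-SVP in the gas phase. The blind forecast of 27.0 kcal/mol for the barrier in free energy (low modes after Grimme, 1 atm) above the complex of the two partners at ωB97M-V/def2-TZVP//B3LYP-D3(BJ)/def2-SVP in the gas phase was 3.1 kcal/mol too high.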